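Here are the bonds to make and break, all in one line: `ON/[C:8](=[N:1]/[C:6](=[O:3])[CH3:10])[NH2:2]>>[CH4:10].[H]/[N:2]=[C:8](\NO)[N:1]=[C:6]=[O:3]`. C10-H2 forms, N2-H2 breaks and C10-C6 breaks. Where does H2 go? It leaves N2 and ends on C10, the methyl carbon, and that carbon parts from C6 as methane, `C`. What becomes of the rest? Read along the chain N2, C8, N1, C6, O3 in the other product, `[H]/[N:2]=[C:8](/[N:1]=[C:6]=[O:3])NO`. C8-N2 rises to a double bond, C8-N1 drops to a single bond, and C6-N1 rises to a double bond. C6-O3 is drawn double on both sides of the arrow. At the saddle point, six of the seven named atoms form a ring, and C6-O3, a bond that changes only in its computed order, lies outside it.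

That saddle point and the minima on both sides were optimised at B3LYP-D3(BJ)/def2-SVP; every other level here is a single point on those geometries. Two questions are open for you. How high is the barrier at each level? And how far apart do the levels put it? You need one convention for the numbers: barriers are counted from the minimum at the reactant end of the path; unless something else is named they are given in electronic energy, in the gas phase, at B3LYP-D3(BJ)/def2-SVP.

Take the shifts one level at a time. Start with the level that keeps the basis set of the geometry: in electronic energy in the gas phase, the change from B3LYP-D3(BJ)/def2-SVP to B3LYP/def2-SVP//B3LYP-D3(BJ)/def2-SVP moves the barrier, counted from the minimum at the reactant end of the path, by 0.5 kcal/mol, which counts as about the same. Now take another functional and another basis set: in electronic energy in the gas phase, the change from B3LYP-D3(BJ)/def2-SVP to M06-2X/def2-TZVP//B3LYP-D3(BJ)/def2-SVP raises the barrier, counted from the minimum at the reactant end of the path, by 4.1 kcal/mol. Stay with that basis set and change the functional once again: in electronic energy in the gas phase, the change from B3LYP-D3(BJ)/def2-SVP to ωB97M-V/def2-TZVP//B3LYP-D3(BJ)/def2-SVP raises the barrier, counted from the minimum at the reactant end of the path, by 4.9 kcal/mol.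

Those were the shifts; now come the barriers themselves, in the same order of levels. On the geometries optimised at B3LYP-D3(BJ)/def2-SVP, the saddle point's and those of the minima on both sides, the barrier in electronic energy above the minimum at the reactant end of the path in the gas phase comes to 62.1 kcal/mol at B3LYP-D3(BJ)/def2-SVP, 62.6 kcal/mol at B3LYP/def2-SVP, 66.2 kcal/mol at M06-2X/def2-TZVP and 67.0 kcal/mol at ωB97M-V/def2-TZVP.

What about the two ends of the path? At the geometry's own level you get a reaction energy of 20.1 kcal/mol in electronic energy between the minima at the two ends of the path at B3LYP-D3(BJ)/def2-SVP in the gas phase. The next level in the order gives a reaction energy of 18.9 kcal/mol in electronic energy between the minima at the two ends of the path at B3LYP/def2-SVP//B3LYP-D3(BJ)/def2-SVP in the gas phase. Then you have a reaction energy of 20.5 kcal/mol in electronic energy between the minima at the two ends of the path at M06-2X/def2-TZVP//B3LYP-D3(BJ)/def2-SVP in the gas phase, and finally a reaction energy of 20.9 kcal/mol in electronic energy between the minima at the two ends of the path at ωB97M-V/def2-TZVP//B3LYP-D3(BJ)/def2-SVP in the gas phase.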